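Let's start with the step as drawn on the board: `C[C:5](=[CH2:7])[C:1](F)=[CH2:3].COC(=O)C[CH:8]=[O:9]>>COC(=O)C[C@@H:8]1[CH2:7][C:5](C)=[C:1](F)[CH2:3][O:9]1`. On the left stands `[CH2:7]=[C:5](C)[C:1](=[CH2:3])F`, with bare methylene ends at C3 and C7. The fluorine sits on C1, next to C3, and the methyl group sits on C5, next to C7. Its partner is `COC(=O)C[CH:8]=[O:9]`. C8 is the aldehyde carbon, carrying one hydrogen and a methylene group that leads to the methyl ester group, and O9 is the aldehyde oxygen. Two bonds form: C7-C8 and C3-O9. C5-C1 rises to a double bond, and C7-C5, C1-C3 and C8-O9 each drop to a single bond. The product on the right is a ring of six atoms, with the ester side chain on C8.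

The step drawn here, read from left to right, is a hetero-Diels-Alder reaction of a diene with a heterodienophile.

The saddle point we are discussing is the exo one. How high is the climb to it? And how far does that figure move when we change the kind of energy, then the level, then the medium?

Unless something else is named, barriers are counted from the separated molecules and given in electronic energy, in the gas phase, at ωB97M-V/def2-TZVP//B3LYP-D3(BJ)/def2-SVP. On this footing the calculation gives a barrier of 25.2 kcal/mol above the separated molecules, in electronic energy at ωB97M-V/def2-TZVP//B3LYP-D3(BJ)/def2-SVP in the gas phase.

Let's begin with the kind of energy. Zero-point energy is the vibrational energy that a molecule retains in its lowest quantum state. With that term included, the saddle point carries a barrier of 27.1 kcal/mol above the separated molecules, in electronic energy with zero-point energy at ωB97M-V/def2-TZVP//B3LYP-D3(BJ)/def2-SVP in the gas phase. Moving on to enthalpy, we write down a barrier of 26.3 kcal/mol above the separated molecules, in enthalpy at ωB97M-V/def2-TZVP//B3LYP-D3(BJ)/def2-SVP in the gas phase. For free energy, the board shows a barrier of 40.8 kcal/mol above the separated molecules, in free energy (harmonic, 1 atm) at ωB97M-V/def2-TZVP//B3LYP-D3(BJ)/def2-SVP in the gas phase. Changing the treatment of the low modes brings us to a barrier of 41.2 kcal/mol above the separated molecules, in free energy (low modes after Grimme, 1 atm) at ωB97M-V/def2-TZVP//B3LYP-D3(BJ)/def2-SVP in the gas phase. Changing the standard state in the harmonic treatment brings a barrier of 38.9 kcal/mol above the separated molecules, in free energy (harmonic, 1 M) at ωB97M-V/def2-TZVP//B3LYP-D3(BJ)/def2-SVP in the gas phase. The same change with the low-mode treatment gives a barrier of 39.3 kcal/mol above the separated molecules, in free energy (low modes after Grimme, 1 M) at ωB97M-V/def2-TZVP//B3LYP-D3(BJ)/def2-SVP in the gas phase.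

Now we keep the structures and change the level. With the saddle point and the minima on both sides kept as optimised at B3LYP-D3(BJ)/def2-SVP, the barrier in electronic energy above the separated molecules in the gas phase comes to 18.0 kcal/mol at B3LYP-D3(BJ)/def2-SVP, 25.5 kcal/mol at B3LYP/6-31G(d), 26.0 kcal/mol at M06-2X/def2-TZVP, 26.4 kcal/mol at ωB97X-D/def2-TZVP and 25.2 kcal/mol at ωB97M-V/def2-TZVP. Three shifts go with that line. Set against B3LYP-D3(BJ)/def2-SVP, B3LYP/6-31G(d)//B3LYP-D3(BJ)/def2-SVP raises the barrier, counted from the separated molecules, by 7.5 kcal/mol; both barriers are in electronic energy in the gas phase. Likewise, set against B3LYP-D3(BJ)/def2-SVP, M06-2X/def2-TZVP//B3LYP-D3(BJ)/def2-SVP raises the barrier, counted from the separated molecules, by 8.0 kcal/mol; both barriers are in electronic energy in the gas phase. And set against B3LYP-D3(BJ)/def2-SVP, ωB97X-D/def2-TZVP//B3LYP-D3(BJ)/def2-SVP raises the barrier, counted from the separated molecules, by 8.4 kcal/mol; both barriers are in electronic energy in the gas phase.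

Last comes the medium. At B3LYP-D3(BJ)/def2-SVP, in electronic energy, a conductor-like polarizable continuum model of toluene in place of the gas phase raises the barrier, counted from the separated molecules, by 1.1 kcal/mol. With the second toluene model, at B3LYP-D3(BJ)/def2-SVP, in electronic energy, the SMD (solvation model based on density) continuum model of toluene in place of the gas phase moves the barrier, counted from the separated molecules, by 0.9 kcal/mol: the two values count as about the same. At B3LYP-D3(BJ)/def2-SVP, in electronic energy, a conductor-like polarizable continuum model of acetonitrile in place of the gas phase raises the barrier, counted from the separated molecules, by 1.9 kcal/mol. With the second acetonitrile model, at B3LYP-D3(BJ)/def2-SVP, in electronic energy, the SMD (solvation model based on density) continuum model of acetonitrile in place of the gas phase raises the barrier, counted from the separated molecules, by 1.5 kcal/mol.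

Where does the step lead?

The ring comes out with a reaction energy that comes to -25.5 kcal/mol between the minima at the two ends of the path, in electronic energy at ωB97M-V/def2-TZVP//B3LYP-D3(BJ)/def2-SVP in the gas phase.

The same path shows a reaction energy that comes to -23.9 kcal/mol between the minima at the two ends of the path, in electronic energy at B3LYP-D3(BJ)/def2-SVP in the gas phase.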